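Start with what is drawn. The nucleophile is `CC[S-:4]`, an ethyl group carrying a sulfur, S4, with a formal negative charge. The electrophile is `CC[S+:6](C)[CH3:8]`, whose positively charged sulfur S6 bears one ethyl and two methyl groups; one of those methyl carbons is C8. C8 carries only hydrogens besides S6. In this step S4-C8 forms and C8-S6 breaks. The two products are drawn without formal charge, and each of them is `CCSC`.

The forecaster reasoned that one bond from sulfur to a methyl carbon is traded for another of the same type, and that the energy released should come from cancelling the two charges. It reasoned that a polar surrounding would take back a share of that release by stabilising the free ions, yet it expected the step to stay strongly exothermic. For the barrier the forecaster argued that a soft, polarisable sulfur nucleophile, a neutral sulfide as leaving group and an open methyl carbon should make the climb a low one. The forecaster thought that the attraction between opposite charges would keep the saddle point close in energy to the free ions.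

Before any energy, the convention: barriers are counted from the separated molecules; the geometries were optimised in that medium too; unless something else is named they are given in electronic energy, in a conductor-like polarizable continuum model of acetonitrile, at ωB97M-V/def2-TZVP//B3LYP-D3(BJ)/ma-def2-SVP (with p functions on hydrogen). With that zero, the calculation puts the climb to the saddle point at a 13.5 kcal/mol barrier in electronic energy above the separated molecules at ωB97M-V/def2-TZVP//B3LYP-D3(BJ)/ma-def2-SVP (with p functions on hydrogen) in a conductor-like polarizable continuum model of acetonitrile. The blind forecast of 9.0 kcal/mol for the barrier in electronic energy above the separated molecules at ωB97M-V/def2-TZVP//B3LYP-D3(BJ)/ma-def2-SVP (with p functions on hydrogen) in a conductor-like polarizable continuum model of acetonitrile came out 4.5 kcal/mol too low. For the whole step from ions to sulfides it finds a -30.9 kcal/mol reaction energy in electronic energy between the separate, relaxed molecules of the two sides at ωB97M-V/def2-TZVP//B3LYP-D3(BJ)/ma-def2-SVP (with p functions on hydrogen) in a conductor-like polarizable continuum model of acetonitrile. On that energy, the blind forecast of -38.0 kcal/mol for the reaction energy in electronic energy between the separate, relaxed molecules of the two sides at ωB97M-V/def2-TZVP//B3LYP-D3(BJ)/ma-def2-SVP (with p functions on hydrogen) in a conductor-like polarizable continuum model of acetonitrile came out 7.1 kcal/mol too low.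

The same saddle point can be quoted from another starting point. The two ions can pair up before they react, and with the pair as zero the optimised structures give a 21.2 kcal/mol barrier in electronic energy above the complex of the two partners at ωB97M-V/def2-TZVP//B3LYP-D3(BJ)/ma-def2-SVP (with p functions on hydrogen) in a conductor-like polarizable continuum model of acetonitrile.

What do other levels make of the same geometries? Side by side, the barrier in electronic energy above the separated molecules in a conductor-like polarizable continuum model of acetonitrile, always with the saddle point and the minima on both sides as optimised at B3LYP-D3(BJ)/ma-def2-SVP (with p functions on hydrogen), comes to 8.5 kcal/mol at B3LYP-D3(BJ)/ma-def2-SVP (with p functions on hydrogen), 7.6 kcal/mol at B3LYP-D3(BJ)/def2-TZVP, 10.0 kcal/mol at PBE0-D3(BJ)/def2-TZVP and 13.5 kcal/mol at ωB97M-V/def2-TZVP.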